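The ring of reacting atoms at the saddle point of `C1CC1[C:8]#[N+:1][O-:9].CO[C:7]#[CH:6]>>CO[c:7]1[c:8](C2CC2)[n:1][o:9][cH:6]1` has five members: C8, N1, O9, C6 and C7. As drawn, from left to right, this step is a 1,3-dipolar cycloaddition of a nitrile oxide to an alkyne.

Which bonds must change? Reading the two sides, C8-C7 forms and O9-C6 forms, and these are the two new bonds of the step. Nothing is drawn as broken. C8-N1 and C7-C6, each drawn as a triple bond on the left, both stand inside the new ring on the right, and N1 and O9 remain joined. C8 carries the cyclopropyl group and C7 the methoxy group on both sides, while C6 carries its hydrogen throughout. On the left, O9 holds the formal negative charge and N1 the formal positive charge.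

At which level was the saddle point found? This structure and the minima on both sides of it come from an optimisation at B3LYP-D3(BJ)/def2-SVP. The two other levels, M06-2X/6-311+G(d,p) and ωB97X-D/6-311+G(d,p), are single points on those geometries.

What does the first of these single points do to the barrier? Unless something else is named, barriers are counted from the separated molecules and given in electronic energy, in the gas phase, at B3LYP-D3(BJ)/def2-SVP. Taking the levels in turn, in electronic energy in the gas phase, the change from B3LYP-D3(BJ)/def2-SVP to M06-2X/6-311+G(d,p)//B3LYP-D3(BJ)/def2-SVP raises the barrier, counted from the separated molecules, by 5.6 kcal/mol.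

And the other single point? In electronic energy in the gas phase, the change from B3LYP-D3(BJ)/def2-SVP to ωB97X-D/6-311+G(d,p)//B3LYP-D3(BJ)/def2-SVP raises the barrier, counted from the separated molecules, by 5.4 kcal/mol.

How high is the barrier itself, level by level? The calculation has the ring closing over a 10.8 kcal/mol barrier at B3LYP-D3(BJ)/def2-SVP in the gas phase, in electronic energy, above the separated molecules. Next in the row stands a 16.4 kcal/mol barrier at M06-2X/6-311+G(d,p)//B3LYP-D3(BJ)/def2-SVP in the gas phase, in electronic energy, above the separated molecules. The row ends with a 16.2 kcal/mol barrier at ωB97X-D/6-311+G(d,p)//B3LYP-D3(BJ)/def2-SVP in the gas phase, in electronic energy, above the separated molecules.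

What separates the two ends of the path? Going from the two reactants to `COc1conc1C1CC1`, the calculation arrives at a -85.1 kcal/mol reaction energy at B3LYP-D3(BJ)/def2-SVP in the gas phase, in electronic energy, between the separate, relaxed molecules of the two sides. Next in the row stands a -83.8 kcal/mol reaction energy at M06-2X/6-311+G(d,p)//B3LYP-D3(BJ)/def2-SVP in the gas phase, in electronic energy, between the separate, relaxed molecules of the two sides. The row ends with a -84.7 kcal/mol reaction energy at ωB97X-D/6-311+G(d,p)//B3LYP-D3(BJ)/def2-SVP in the gas phase, in electronic energy, between the separate, relaxed molecules of the two sides.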